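Which bonds change in the step `CC(C)c1cn[c:1]([N:3]=[N+:6]=[N-:8])[n:7]c1>>CC(C)c1cn[c:1]2[n:3][n:6][n:8][n:7]2c1`, and where does its barrier stand among steps of its class? The step drawn here, read from left to right, is an azide-tetrazole ring closure.

C1 of the reactant carries the azide group and stands in a pyrimidine ring between two ring nitrogens, N7 and a second one. The azide chain runs from C1 through N3 and N6 to the terminal N8, with a formal positive charge on N6 and a formal negative charge on N8. An isopropyl group sits on the ring carbon para to C1. N7 has two ring neighbours in the reactant, carries no substituent, and stands two bonds from N3 by way of C1. The one new bond, N7-N8, joins the end of the chain to that ring nitrogen. In the product N7 has three neighbours, C1, N8 and a ring carbon bearing hydrogen, and no atom carries a formal charge as drawn. C1-N3 gains double-bond character. The product is a fused bicycle, a five-membered ring sharing an edge with the six-membered ring.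

The geometries are those optimised in the gas phase, and a solvent model enters by single-point energies on them; barriers are told in electronic energy, at B3LYP-D3(BJ)/def2-SVP; a barrier is counted from the reactant at its lowest located minimum. For this step the calculation gives a barrier of 24.5 kcal/mol in the gas phase and of 22.3 kcal/mol in a conductor-like polarizable continuum model of acetonitrile, and the shift is -2.2 kcal/mol. Across the 414 steps counted in this class, eight of ten shifts lie from -1.8 kcal/mol to -0.5 kcal/mol, around a median of -1.2 kcal/mol; this step belongs to those counted and lies below that span. For a further step that belongs to this class, the barrier in the conductor-like model of acetonitrile is estimated as the one in the gas phase less 1.2 kcal/mol, plus or minus 0.7 kcal/mol, the span's greatest distance from the median; the margin is on the shift alone, not on how true the continuum model is; with 0.7 kcal/mol of margin on 1.2 kcal/mol, eight cases of ten share the sign of the shift, while its size runs from -1.8 kcal/mol to -0.5 kcal/mol. This step's barrier by the rule is 24.5 kcal/mol less 1.2 kcal/mol, which is 23.3 kcal/mol, beside 22.3 kcal/mol computed in the conductor-like model of acetonitrile, and that leaves 1.0 kcal/mol, outside the margin; the barrier in the gas phase, left as it is, lies 2.2 kcal/mol from the value computed in the conductor-like model of acetonitrile.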